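Start from the structures as drawn. In both reactions a primary amine meets the same small partner, `N=O`, and the whole labelled step for one of them is `CC(N(C)N)[NH2:3].[O:8]=[NH:7]>>CC(N(C)N)[NH:3][NH:7][OH:8]`. The amine nitrogen N3 carries the hydrogen H3; the partner has N7 doubly bonded to O8. The N7-N3 bond forms, the O8-H3 bond forms, the N3-H3 bond breaks, and N7-O8 drops to a single bond. At the transition state the reacting atoms make a ring of four atoms.

The one thing that changes is the group on N3. In the amine `CCC[NH2:3]` it is a plain propyl chain. In the amine `CC([NH2:3])N(C)N` the carbon attached to N3 also bears a methyl group and a methylated hydrazine nitrogen, which in turn holds a terminal amino group. The change sits on an atom that gains one bond and gives up another, with the new nitrogen one carbon away from N3.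

The forecaster reasoned that the barrier would depend on how good a nucleophile N3 is. It reasoned that a second nitrogen on the neighbouring carbon would pull electron density away from N3 and should weaken its attack on N7. The forecaster thought that the terminal amino group could also hold on to the oxygen of the partner already in the starting complex, which would deepen the well from which the barrier is counted. The forecaster expected the propyl amine to have the lower barrier, and it expected the gap to be a small one.

For every energy that comes now, the level is ωB97M-V/def2-TZVP//B3LYP-D3(BJ)/def2-SVP in the gas phase and the energies are given in electronic energy, unless something else is named; a barrier is counted from the complex of the two partners. On the order of the two members, the blind forecast that the propyl member would have the lower barrier does not hold: the barrier in electronic energy above the complex of the two partners at ωB97M-V/def2-TZVP//B3LYP-D3(BJ)/def2-SVP in the gas phase for the 1-(1-methylhydrazinyl)ethyl member, 31.0 kcal/mol, is lower than that for the propyl member, 33.0 kcal/mol. As for the size of the gap, the blind forecast of 2.0 kcal/mol for the gap by which the propyl member would lie below the other, both barriers taken in electronic energy above the complex of the two partners at ωB97M-V/def2-TZVP//B3LYP-D3(BJ)/def2-SVP in the gas phase, came out 4.0 kcal/mol too large. Going from one member to the other, the barrier in electronic energy above the complex of the two partners at ωB97M-V/def2-TZVP//B3LYP-D3(BJ)/def2-SVP in the gas phase of the propyl member lies 2.0 kcal/mol above that of the 1-(1-methylhydrazinyl)ethyl member.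

Now the two transition states, bond by bond. A word on the yardstick: the bond orders are of Wiberg's kind, in the IAO basis, at B3LYP-D3(BJ)/def2-SVP. The group stands on N3. The bond to ask about at the start is the new one from N3 to N7. In the calculation, N7-N3 is further along than O8-H3 at the transition state of the 1-(1-methylhydrazinyl)ethyl member, and at the transition state of the 1-(1-methylhydrazinyl)ethyl member, N3-H3 is less advanced than N7-N3. For the two bonds to the moving hydrogen, at the transition state of the 1-(1-methylhydrazinyl)ethyl member, N3-H3 and O8-H3 are about equally far along. Turning to the plain chain, at the transition state of the propyl member, O8-H3 is less advanced than N7-N3, and at the transition state of the propyl member, N3-H3 is less advanced than N7-N3. Along the path, the transition state is central in both members. Set side by side, the two members are about the same in the mean share of their change in bond order that the three forming and breaking bonds have made, the share of its change in bond order that N7-N3 has made, the share of its change in bond order that O8-H3 has made, the share of its change in bond order that N3-H3 has made and the synchronicity, all at the transition state.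

Where does the step end? The optimised end points say that the reaction energy in electronic energy between the minima at the two ends of the path at ωB97M-V/def2-TZVP//B3LYP-D3(BJ)/def2-SVP in the gas phase for the propyl member, -5.8 kcal/mol, is higher than that for the 1-(1-methylhydrazinyl)ethyl member, -8.3 kcal/mol.

The geometries have their own level as well. There the calculation finds a barrier of 30.4 kcal/mol in electronic energy above the complex of the two partners at B3LYP-D3(BJ)/def2-SVP in the gas phase for the 1-(1-methylhydrazinyl)ethyl member. The other amine comes to a barrier of 35.2 kcal/mol in electronic energy above the complex of the two partners at B3LYP-D3(BJ)/def2-SVP in the gas phase for the propyl member.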